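`CC(C)O[CH2:6][CH2:8][S@@:1](C)=[O:3]`

The bonds to follow are H6-O3, H6-C6 and C8-S1, in `CC(C)O[CH2:6][CH2:8][S@@:1](C)=[O:3]>>CC(C)O[CH:6]=[CH2:8].C[S:1][OH:3]`. The step drawn here, read from left to right, is a sulfoxide syn elimination. On the left stands one molecule, `CC(C)O[CH2:6][CH2:8][S@@:1](C)=[O:3]`: a two-carbon chain whose C6 carries the isopropoxy oxygen, H6 and one further hydrogen, and whose C8 is a methylene bonded to S1. This sulfoxide sulfur bears a methyl group and O3, and it is a stereocentre as drawn. On the right stand two molecules. H6-O3 is the new bond: H6 passes from C6 to O3, and H6-C6 breaks. C8-S1 breaks as well, C6-C8 rises to a double bond, and S1-O3 drops to a single bond. The result is the isopropyl vinyl ether `[CH2:8]=[CH:6]OC(C)C`, with the isopropoxy oxygen on C6 and C8 as its methylene end. The other product is `C[S:1][OH:3]`, a sulfenic acid in which S1 holds the methyl group and a hydroxyl group made of O3 and the former H6. By reaction energy is meant the difference between the separate, relaxed molecules of the two sides; electronic energies in the gas phase are used throughout; the geometries come from B3LYP-D3(BJ)/def2-SVP and stay the same at both levels. For this step the calculation gives a reaction energy of 6.7 kcal/mol at B3LYP-D3(BJ)/def2-SVP and of 12.3 kcal/mol at B3LYP-D3(BJ)/def2-TZVP; that is a shift of +5.6 kcal/mol. For this class (87 counted steps), the median shift is +5.3 kcal/mol and eight of ten fall between +2.9 kcal/mol and +6.2 kcal/mol; this step, one of those counted, lies inside that span. With a further step of this class in hand, the reaction energy at B3LYP-D3(BJ)/def2-TZVP is estimated as the one at B3LYP-D3(BJ)/def2-SVP plus 5.3 kcal/mol, allowing 2.4 kcal/mol, that span's farthest reach from its median; the margin tells how well the one level can stand in for the other in this class, not how accurate either is. Worked on this step, 6.7 kcal/mol plus 5.3 kcal/mol makes 12.0 kcal/mol, where B3LYP-D3(BJ)/def2-TZVP gives 12.3 kcal/mol, 0.3 kcal/mol away, inside the margin.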